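Two bonds have to be made in `Fc1ccc([N:7]=[N+:2]=[N-:1])cc1.Br[C:5]#[CH:8]>>Fc1ccc(-[n:7]2[n:2][n:1][c:5](Br)[cH:8]2)cc1`: N7-C8 and N1-C5. Nothing is drawn as breaking. I read the left side atom by atom. N7 carries the benzene ring, and the fluorine stands on the ring position opposite N7. N2 is the central nitrogen of the azide and bears the formal plus charge. N1 is the terminal nitrogen and bears the formal minus charge. In the small partner, C5 carries the bromine and C8 carries the hydrogen. C5 and C8 share a triple bond.

Now the right side. N7 is bound to C8. N1 is bound to C5. C5 still carries the bromine, C8 still carries its hydrogen, and N2 sits between N7 and N1. So the mapping is settled, and I commit to it: N7 pairs with C8, N1 pairs with C5. The formal charges are gone. The product as drawn holds a five-membered ring with three nitrogens and two carbons, and the benzene ring hangs on one of those nitrogens.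

As drawn, from left to right, this step is a 1,3-dipolar cycloaddition of an azide to an alkyne.

Three things are open to me: where the transition state lies, how high it stands, and how far the forming bonds have come there. Before I walk the path, I fix my terms. The level here is B3LYP-D3(BJ)/def2-SVP in the gas phase and the kind of energy electronic energy, save where another is named; a barrier is measured from the complex of the two partners. By bond order is meant the Wiberg bond order in the IAO basis, by charge the IAO charge.

I start on the climb, with my eye on the atom pairs N7 and C8, N1 and C5. 25% of the way along the stretch of the path in which the bonds change the electronic energy at B3LYP-D3(BJ)/def2-SVP in the gas phase lies 19.8 kcal/mol above the complex of the two partners; N7-C8 measures 2.22 Å (bond order 0.23), N1-C5 measures 2.25 Å (0.24).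

Where does the transition state lie? The transition state is reached at 29% of the stretch of the path in which the bonds change.

How high does the climb go? The calculation gives a barrier of 19.9 kcal/mol at B3LYP-D3(BJ)/def2-SVP in the gas phase, in electronic energy, above the complex of the two partners. Beside it stands a barrier of 23.9 kcal/mol at ωB97M-V/def2-TZVP//B3LYP-D3(BJ)/def2-SVP in the gas phase, in electronic energy, above the complex of the two partners.

How far have the two forming bonds come at that point? The two forming bonds have made 21% of their change in bond order at the transition state, on average: by that measure (under 40% early, over 60% late) it is early; where it lies on the way, in per cent of the stretch, is another measure.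

Along the path the bonds change in one stage.

I go back to my two bonds, N7-C8 and N1-C5, on the far side of the saddle. 98% of the way along the stretch of the path in which the bonds change the electronic energy at B3LYP-D3(BJ)/def2-SVP in the gas phase lies 49.9 kcal/mol below the complex of the two partners; N7-C8 measures 1.48 Å (bond order 1.15), N1-C5 measures 1.40 Å (1.26).

The path goes on beyond the point at 98% of that stretch: the energy there is still 19.8 kcal/mol above the minimum at the product end of the path. The whole step comes with a -69.7 kcal/mol reaction energy at B3LYP-D3(BJ)/def2-SVP in the gas phase, in electronic energy, between the minima at the two ends of the path.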